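Notes on this step, starting from the drawing and the groups at the reacting atoms: `[H]/[N:2]=[CH:7]\C.N[CH2:8][CH2:9][OH:3]>>[O:3]=[CH2:9].C[CH:7]([NH2:2])[CH2:8]N`. The steps of its class are taken from two public data sets and computed anew: those in which the same pattern of bonds between the same elements forms, breaks and changes in order.

One partner is the imine of acetaldehyde. Its carbon, C7, carries a methyl group and one hydrogen; its nitrogen, N2, carries one hydrogen, and C7 and N2 share the double bond. The other partner is ethanolamine, a two-carbon chain with an amino group on C8 and a hydroxyl group on C9. Both C8 and C9 are methylene carbons with two hydrogens each, and H3 is the hydroxyl hydrogen on O3. The amino group on C8 and the methyl group on C7 stay untouched through the step.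

Now the changes. The hydroxyl hydrogen moves across to the imine nitrogen: O3-H3 breaks and H3-N2 forms. The chain is cut between its two carbons: C9-C8 breaks, and C8 is bonded to the imine carbon instead, as C8-C7 forms. C9-O3 rises to a double bond, and C7-N2 drops to a single bond. At the saddle point the reacting atoms C7, N2, H3, O3, C9 and C8 form a ring of six atoms.

Two molecules come out. C9 and O3 leave as formaldehyde, `C=O`. The other product, `C[CH:7]([NH2:2])[CH2:8]N`, is a diamine with a new carbon-carbon bond at C7: that carbon now bears the methyl group, one hydrogen, the amino group of N2 and the aminomethyl arm through C8, and N2 now bears two hydrogens.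

Gas phase, electronic energies, barriers from the separated molecules; the geometries come from B3LYP-D3(BJ)/def2-SVP. From M06-2X/def2-TZVP to ωB97M-V/def2-TZVP this step's barrier goes from 61.8 kcal/mol to 62.5 kcal/mol: by +0.7 kcal/mol. For that change the class's median is +0.6 kcal/mol over 130 steps computed alike; eight of ten lie between -0.6 kcal/mol and +1.4 kcal/mol; this step lies inside that span. The barrier at M06-2X/def2-TZVP with the class's median added came within 1.2 kcal/mol of the barrier at ωB97M-V/def2-TZVP in eight of ten or more of these steps: allow for as much on a next step of the class. For this step the sum is 62.4 kcal/mol and the barrier at ωB97M-V/def2-TZVP 62.5 kcal/mol: 0.1 kcal/mol apart, within the allowance; taken as it is, the barrier at M06-2X/def2-TZVP misses that at ωB97M-V/def2-TZVP by 0.7 kcal/mol; this step is one of the 130 steps counted.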